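`COC/[N:9]=[C:7](\C)[O:8][C:5](C)=O>>COC[N:9]([C:7](C)=[O:8])[C:5](C)=O`

`C[C:5](=O)[O:8]/[C:7](C)=[N:9]/c1ccc(C#N)cc1>>C[C:5](=O)[N:9](c1ccc(C#N)cc1)[C:7](C)=[O:8]`

The two reactions drawn here belong to one class: read from left to right, each is a Mumm rearrangement.

Same in both: the reacting core. Each reactant is an open chain in which C7 carries a methyl group, a double bond to N9 and a single bond to O8, and O8 in turn is bonded to C5, the carbonyl carbon of an acetyl group. In the product of each reaction that acetyl group is attached to N9. N9-C5 forms and O8-C5 breaks. C7-N9 drops to a single bond and C7-O8 rises to a double bond, so O8 ends as a carbonyl oxygen on C7. Everything on C5 stays as it was: its methyl group and its carbonyl oxygen.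

The one thing changed is the group on N9. In the methoxymethyl member, N9 is bonded to a methylene carbon, and that carbon bears a methoxy group. In the 4-cyanophenyl member, N9 is bonded directly to a benzene ring, with a cyano group on the ring carbon opposite the point of attachment. Either way the changed group stands on a reacting atom, the one that takes up the new bond to C5, and its attachment to N9 stays intact through the reaction. The products are imides: N9 bears two acetyl groups, with C5 and C7 as their carbonyl carbons, plus the methoxymethyl group in the one case and the 4-cyanophenyl group in the other.

A barrier means, for both members, the height above the reactant at its lowest located minimum; one set of geometries, from B3LYP-D3(BJ)/def2-SVP, serves both levels; gaps of 1.0 kcal/mol or less are left uncalled; electronic energy and the gas phase hold for every barrier here. The barriers at B3LYP-D3(BJ)/def2-SVP are 16.4 kcal/mol for the methoxymethyl member and 18.3 kcal/mol for the 4-cyanophenyl member; between the two lies a gap of 1.9 kcal/mol, the methoxymethyl member being the lower. At ωB97M-V/def2-TZVP one finds a barrier of 18.2 kcal/mol for the methoxymethyl member and of 21.4 kcal/mol for the 4-cyanophenyl member: the methoxymethyl member has the lower one, by 3.2 kcal/mol. Between B3LYP-D3(BJ)/def2-SVP and ωB97M-V/def2-TZVP the two barriers move by +1.8 kcal/mol (the methoxymethyl member) and +3.1 kcal/mol (the 4-cyanophenyl member); with its sign, as the 4-cyanophenyl member's barrier less the methoxymethyl member's, the gap reads +1.9 kcal/mol and then +3.2 kcal/mol: a move of 1.3 kcal/mol. Taking the counted pairs of the class together, 136 pairs of 109 reactions, barriers move by 1.9 kcal/mol in the median, gaps by 0.5 kcal/mol, each taken without its sign; in eight of ten pairs the gap moves by 0.9 kcal/mol at most; of the 70 pairs whose gap is called at B3LYP-D3(BJ)/def2-SVP, the order is kept at ωB97M-V/def2-TZVP by 63, turned round by none and too close to call for 7; the count holds this pair too. When a further pair of the class is taken up, the gap at B3LYP-D3(BJ)/def2-SVP carries over to ωB97M-V/def2-TZVP as it is, within 0.9 kcal/mol in eight cases of ten; a single barrier is another matter: its median move, 1.9 kcal/mol, is at least twice the gap's, 0.5 kcal/mol; what is counted is how the change of level carries through a pair, not the error of either level. This pair's gap moves by 1.3 kcal/mol, beyond the 0.9 kcal/mol that eight of ten keep; the methoxymethyl member has the lower barrier at B3LYP-D3(BJ)/def2-SVP and at ωB97M-V/def2-TZVP alike: the order holds.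

How often such an estimate holds was counted on some computed cases of the class; for further cases it may hold less often.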